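With its reacting atoms labelled, the step is drawn as `C=[CH:4]C.N[N:7](O)[CH:5]=O>>C=[C:4](C)[CH:5]=O.N[NH:7]O`. This step is classed by the bonds that change in it: a carbon-carbon bond forms, a hydrogen-nitrogen bond forms, a carbon-hydrogen bond breaks and a carbon-nitrogen bond breaks; the other members are steps that start from two molecules, taken from a public data set and computed anew, that share this pattern. Membership goes by the changing bonds and by which of them share an atom, not by what else the molecules bear; the largest member has 10 non-hydrogen atoms. In propene, the reacting carbon C4 is the central carbon of the chain: it carries a methyl group, a double bond to a methylene end, and the hydrogen H4. The other reactant has a nitrogen-nitrogen single bond. Its reacting nitrogen N7 bears an amino group, a hydroxy group and the formyl carbon C5, and it carries no hydrogen as drawn. C5 has a double bond to oxygen and one hydrogen of its own, and it is the only carbon of this molecule. Two bonds break: C4-H4 in propene and N7-C5 in the other reactant. Two bonds form, and each joins an atom of one reactant to an atom of the other: C4-C5 and H4-N7. At the saddle point, C4, H4, N7 and C5 make up a ring of four atoms. New in the products are the bond C4-C5, which gives C4 a formyl group in the place of H4, and the bond H4-N7, which gives N7 a hydrogen in the place of the formyl group. The two barriers are taken from the separated molecules; one level serves throughout, B3LYP-D3(BJ)/def2-SVP in the gas phase, for geometries and harmonic frequencies too; in this class two molecules meet at the saddle point. The energy that vibrations keep at absolute zero, the zero-point energy, differs between starting point and saddle point: that difference is added to the electronic barrier. This step has an electronic barrier of 59.6 kcal/mol; with zero-point energy it stands at 57.7 kcal/mol: a correction of -1.9 kcal/mol. -1.6 kcal/mol is the median correction over 130 of the class's steps, and -2.6 kcal/mol to -0.4 kcal/mol holds four in five of them; the step told here lies inside that range. For a further step of the class: its electronic barrier less 1.6 kcal/mol, margin 1.2 kcal/mol: enough in at least four of five counted steps. For this step the median correction gives 58.0 kcal/mol, the computed barrier 57.7 kcal/mol: a gap of 0.3 kcal/mol, inside the margin.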